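`CC(C)[C:8]1=[C:6](Cl)[C:3](=[O:5])[C:9](=[O:10])[O:4]1`

When the isopropyl group on C8 of this ring is replaced by a 3-furyl group, what happens to the barrier for losing carbon monoxide?

Good question, and the place to start is the drawing. The isopropyl member is `CC(C)C1=C(Cl)C(=O)C(=O)O1`, the 3-furyl member is `O=C1OC(c2ccoc2)=C(Cl)C1=O`, and each reactant is a five-membered ring. Walk round that ring with the labels in hand: `CC(C)[C:8]1=[C:6](Cl)[C:3](=[O:5])[C:9](=[O:10])[O:4]1`. O4 is joined to C8 and to C9. C9 carries O10 as a carbonyl oxygen and is joined to C3, which carries O5. C3 is joined to C6, which bears the chlorine, and C6 is joined by a double bond to C8. That closes the ring.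

The reaction of the isopropyl member is `CC(C)[C:8]1=[C:6](Cl)[C:3](=[O:5])[C:9](=[O:10])[O:4]1>>CC(C)[C:8]([C:6](Cl)=[C:3]=[O:5])=[O:4].[C-:9]#[O+:10]`. Two bonds break: O4-C9 and C9-C3. C9 and O10 leave as carbon monoxide, and the ring opens to a chain. Other bonds change their order: O4-C8 rises to a double bond, C6-C8 drops to a single bond, C3-C6 rises to a double bond, and C9-O10 rises to a triple bond.

Now the one change. The varied group sits on C8. C8 keeps all its neighbours, but two of its bonds change in order. It stands next to O4, the atom that loses its bond to C9. C9 itself, which loses both its ring bonds, lies two bonds from C8 through O4.

Two things are open. Does the barrier move when the group on C8 changes, and in which direction? And do the two breaking bonds look different from one member to the other at the transition state?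

Energies come in here. Barriers are counted from the reactant at its lowest located minimum; unless something else is named they are given in electronic energy, in the gas phase, at ωB97M-V/def2-TZVP//B3LYP-D3(BJ)/def2-SVP. With that settled, going from the isopropyl member to the 3-furyl member raises the barrier in electronic energy above the reactant at its lowest located minimum at ωB97M-V/def2-TZVP//B3LYP-D3(BJ)/def2-SVP in the gas phase by 2.9 kcal/mol, from 31.0 kcal/mol to 33.9 kcal/mol.

Now the transition state of each member. Start with O4-C9, the breaking bond that reaches the atom next to C8. How long is it in each member, and how much of its change in bond order has it made? Then C9-C3, the other breaking bond at C9: the same two questions. By bond order is meant the Wiberg bond order in the IAO basis, at B3LYP-D3(BJ)/def2-SVP. Set the two members side by side and the two members are about the same in the O4-C9 distance, the C9-C3 distance, the share of its change in bond order that O4-C9 has made and the share of its change in bond order that C9-C3 has made, all at the transition state.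

Where does the transition state sit along the step? The transition state is late in both members.

Next, the end of the step, with carbon monoxide gone from the open chain. Here the reaction energy in electronic energy between the separate, relaxed molecules of the two sides at ωB97M-V/def2-TZVP//B3LYP-D3(BJ)/def2-SVP in the gas phase for the isopropyl member, 19.0 kcal/mol, is lower than that for the 3-furyl member, 20.7 kcal/mol.

Finally, back to the barriers: the barrier in electronic energy above the reactant at its lowest located minimum at B3LYP-D3(BJ)/def2-SVP in the gas phase for the 3-furyl member, 35.5 kcal/mol, is higher than that for the isopropyl member, 30.7 kcal/mol.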